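I start with the drawing: `C[Si](C)(C)O/[C:7](=[CH:5]/[CH:4]=[N:9]/C)[CH3:1]>>C[Si](C)(C)O[C:7](/[CH:5]=[CH:4]\[NH:9]C)=[CH2:1]`. C7 carries the trimethylsilyloxy group and the methyl carbon C1. H1 sits on C1. C7 is double-bonded to C5, C5 is singly bonded to C4, and C4 is double-bonded to N9. N9 carries a methyl group. The chain runs from C1 through C7, C5 and C4 to N9. H1 has to end up on N9. H1-C1 breaks and H1-N9 forms. C1-C7 rises to a double bond. C7-C5 drops to a single bond. C5-C4 rises to a double bond. C4-N9 drops to a single bond.

The step drawn here, read from left to right, is a [1,5] sigmatropic shift of hydrogen from a methyl group, cis to the imine carbon and facing the lone pair of nitrogen, to the nitrogen of a 1-azadiene, giving a dienamine.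

How high is the climb? The forecaster reasoned that the carbon-hydrogen bond would have to stretch considerably before the nitrogen-hydrogen bond formed appreciably. It reasoned that nitrogen as the acceptor would bring the barrier somewhat below the all-carbon case. It judged that the silyloxy group would lower the barrier by a small amount at most.

And the energy of the step? The forecaster expected an imine to be more stable than its enamine tautomer. It expected the trade of the trisubstituted enol ether for a terminal methylene to cost a little. It thought the extended conjugation of the nitrogen lone pair would give some back. It concluded that the step would be uphill on balance.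

Now I commit to a number. Before I do: here the level is ωB97M-V/def2-TZVP//B3LYP-D3(BJ)/def2-SVP in the gas phase, energies are told in electronic energy and a barrier is measured from the reactant at its lowest located minimum, save where something else is named. The calculation places the saddle point at a barrier of 28.0 kcal/mol above the reactant at its lowest located minimum, in electronic energy at ωB97M-V/def2-TZVP//B3LYP-D3(BJ)/def2-SVP in the gas phase. The blind forecast of 32.0 kcal/mol for the barrier in electronic energy above the reactant at its lowest located minimum at ωB97M-V/def2-TZVP//B3LYP-D3(BJ)/def2-SVP in the gas phase proved 4.0 kcal/mol too high.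

I take the kinds of energy one at a time. My first stop is a barrier of 25.2 kcal/mol above the reactant at its lowest located minimum, in electronic energy with zero-point energy at ωB97M-V/def2-TZVP//B3LYP-D3(BJ)/def2-SVP in the gas phase. Next comes a barrier of 24.6 kcal/mol above the reactant at its lowest located minimum, in enthalpy at ωB97M-V/def2-TZVP//B3LYP-D3(BJ)/def2-SVP in the gas phase. Then I reach a barrier of 25.9 kcal/mol above the reactant at its lowest located minimum, in free energy (harmonic, 1 atm) at ωB97M-V/def2-TZVP//B3LYP-D3(BJ)/def2-SVP in the gas phase. Changing the standard state gives a barrier of 25.9 kcal/mol above the reactant at its lowest located minimum, in free energy (harmonic, 1 M) at ωB97M-V/def2-TZVP//B3LYP-D3(BJ)/def2-SVP in the gas phase.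

The low modes need a word. The treatment after Grimme gives each vibration an entropy between that of a harmonic oscillator and that of a free rotor, the softer the vibration the closer to the rotor, while zero-point energy and enthalpy stay harmonic. That treatment brings a barrier of 25.8 kcal/mol above the reactant at its lowest located minimum, in free energy (low modes after Grimme, 1 atm) at ωB97M-V/def2-TZVP//B3LYP-D3(BJ)/def2-SVP in the gas phase. With the other standard state I write down a barrier of 25.8 kcal/mol above the reactant at its lowest located minimum, in free energy (low modes after Grimme, 1 M) at ωB97M-V/def2-TZVP//B3LYP-D3(BJ)/def2-SVP in the gas phase.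

From where do I count? The path has a starting point of its own, the minimum at its reactant end. Back in electronic energy, I note a barrier of 28.0 kcal/mol above the minimum at the reactant end of the path, in electronic energy at ωB97M-V/def2-TZVP//B3LYP-D3(BJ)/def2-SVP in the gas phase.

Now I turn to where the step leads. I begin with a 5.2 kcal/mol reaction energy between the minima at the two ends of the path, in electronic energy at B3LYP-D3(BJ)/def2-SVP in the gas phase. I then read a 4.0 kcal/mol reaction energy between the minima at the two ends of the path, in electronic energy at ωB97M-V/def2-TZVP//B3LYP-D3(BJ)/def2-SVP in the gas phase. I also find a 1.9 kcal/mol reaction energy between the reactant and the product, each at its lowest located minimum, in electronic energy at ωB97M-V/def2-TZVP//B3LYP-D3(BJ)/def2-SVP in the gas phase. The blind forecast of 4.0 kcal/mol for the reaction energy in electronic energy between the reactant and the product, each at its lowest located minimum at ωB97M-V/def2-TZVP//B3LYP-D3(BJ)/def2-SVP in the gas phase proved 2.1 kcal/mol too high.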